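At the reactant end of the path stands `C[C:3]1=[CH:1][N:9]2[CH:8]=[N:2][C:4]12O`, with every bond still as drawn. Two small rings share one edge, the bond C4-N9. One four-membered ring runs C4, C3, C1, N9; the other four-membered ring runs C4, N9, C8, N2. C4 also carries the hydroxyl group, and C3 carries the methyl group.

The product is `C[c:3]1[cH:1][n:9][cH:8][n:2][c:4]1O`, a single six-membered ring made of the same six labelled atoms. Reading one drawing against the other, only one bond is lost: C4-N9 breaks. No new bond has to close. The remaining ring bonds C4-C3, C4-N2, C3-C1, C1-N9, C8-N9 and C8-N2 keep their atoms joined, and they are drawn as one delocalised ring in the product.

That leaves three things open. How long is C4-N9 at successive places along the path, and how much bonding is left in it there? Where does the transition state lie? How high is the climb?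

Two conventions are needed to read what comes next. For the bonding, by bond order is meant the Wiberg bond order in the IAO basis. For the heights, energies are given in electronic energy at B3LYP-D3(BJ)/def2-SVP in the gas phase, unless something else is named, and a barrier is counted from the minimum at the reactant end of the path.

Does the path have a resting place on the way? According to the calculation, the path has a single stage. At the saddle point the reacting atoms form a ring of four atoms.

The place to look at now is the shared edge of the two rings, near the start of the stretch. 25% into the stretch of the path in which the bonds change, the electronic energy at B3LYP-D3(BJ)/def2-SVP in the gas phase stands at 5.6 kcal/mol above the minimum at the reactant end of the path; C4-N9 is 1.75 Å long (bond order 0.70).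

Where along the stretch does the top come? In the computed path, the transition state comes at 61% of the stretch of the path in which the bonds change. The same edge can be asked how far its own change has come, and C4-N9 reaches half of its change at 62% of that stretch. As a description of the saddle point, judged by how far the bond changes have come, the transition state is central.

How high is that top? The path's own level gives a barrier in electronic energy above the minimum at the reactant end of the path at B3LYP-D3(BJ)/def2-SVP in the gas phase that comes to 10.3 kcal/mol. A single-point energy on the same geometries yields a barrier in electronic energy above the minimum at the reactant end of the path at ωB97M-V/def2-TZVP//B3LYP-D3(BJ)/def2-SVP in the gas phase that comes to 13.5 kcal/mol.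

What remains is the far side of the top, close to the end of the stretch, where the question is what is left between C4 and N9 across the six-membered ring. 97% into the stretch of the path in which the bonds change, the electronic energy at B3LYP-D3(BJ)/def2-SVP in the gas phase stands at 2.4 kcal/mol above the minimum at the reactant end of the path; C4-N9 is 2.11 Å long (bond order 0.14).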